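Start with what the forecaster could see: the structures, the bonds that change, the level, the medium and what was asked. What it could not see was any number of the calculation. Now look at the step as it did: `[CH3:8][OH:1].COC[C:2](c1ccco1)=[O:6]>>[CH2:8]=[O:1].COC[C@H:2](c1ccco1)[OH:6]`. The step drawn here, read from left to right, is an uncatalysed transfer of two hydrogens from an alcohol to a carbonyl group. Partner A is `[CH3:8][OH:1]`, which bears O1, H1, H8 and C8, and partner B is `COC[C:2](=[O:6])c1ccco1`, which bears C2 and O6.

What can you read off the drawing? Two bonds form, H8-C2 and H1-O6, and two break, H8-C8 and O1-H1. C8-O1 rises to a double bond, and C2-O6 drops to a single bond.

What would you make of this from the structures alone? The forecaster reasoned that the carbon-hydrogen bond of partner A would be strong and that the new carbonyl group would gain little stabilisation. It judged that the furan ring and the ether side chain would make C2 less eager to take up a hydrogen. The forecaster concluded that the step would run uphill and that the transition state should lie toward the products. The forecaster reasoned that with no acid and no base to help the barrier would pay for all of this, and it guessed a figure for that barrier. For H1 in flight, the new bond to O6 was expected to be the shorter of the two partial bonds. The forecaster guessed a length for H1-O6 and another for O1-H1. The forecaster concluded that the geometry as a whole would be late.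

Now to the calculation. Energies are given in electronic energy at ωB97M-V/def2-TZVP//B3LYP-D3(BJ)/def2-SVP in the gas phase, unless something else is named, and a barrier is counted from the complex of the two partners. The optimised saddle point has a single imaginary frequency of 1366i cm-1. Which pair of frontier orbitals lies closest? The gap from the HOMO of partner A to the LUMO of partner B at B3LYP-D3(BJ)/def2-SVP, 5.6 eV, is smaller than the gap from the HOMO of partner B to the LUMO of partner A at B3LYP-D3(BJ)/def2-SVP, 8.2 eV. The path as a whole carries a 10.4 kcal/mol reaction energy in electronic energy between the minima at the two ends of the path at ωB97M-V/def2-TZVP//B3LYP-D3(BJ)/def2-SVP in the gas phase.

What does it cost to bend the two partners into shape? The electronic distortion energy of partner A at B3LYP-D3(BJ)/def2-SVP in the gas phase, 56.0 kcal/mol, is larger than that of partner B, 17.9 kcal/mol. Against this stands an electronic interaction energy of -49.3 kcal/mol between the two distorted partners at the transition state at B3LYP-D3(BJ)/def2-SVP in the gas phase. The 56.0 kcal/mol of electronic energy to distort partner A, the 17.9 kcal/mol of electronic energy to distort partner B and the electronic interaction energy of -49.3 kcal/mol between them add up to the barrier of 24.6 kcal/mol in electronic energy above the separated molecules at B3LYP-D3(BJ)/def2-SVP in the gas phase. Next comes a barrier in electronic energy above the complex of the two partners at ωB97M-V/def2-TZVP//B3LYP-D3(BJ)/def2-SVP in the gas phase that comes to 39.6 kcal/mol. The blind forecast of 38.0 kcal/mol for the barrier in electronic energy above the complex of the two partners at ωB97M-V/def2-TZVP//B3LYP-D3(BJ)/def2-SVP in the gas phase was 1.6 kcal/mol too low, which counts as a hit.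

Now follow H1 through the saddle point. Along O1-H1, the path begins with an O1-H1 distance of 0.98 Å at the reactant end of the path and passes through an O1-H1 distance of 1.26 Å at the transition state. The forecast of 1.25 Å for O1-H1 was 0.01 Å too short, which counts as a hit. On the far side of H1, the optimised structure has an H1-O6 distance of 1.14 Å. The forecast of 1.15 Å for H1-O6 was 0.01 Å too long, which counts as a hit. And where is H8? It stands between C8 and C2, with an H8-C8 distance of 1.33 Å and an H8-C2 distance of 1.36 Å.

To say how far the bonds have come, you need bond orders and charges. Charges are IAO charges and bond orders are Wiberg bond orders in the IAO basis, at B3LYP-D3(BJ)/def2-SVP. The two carbon-oxygen bonds show a C8-O1 bond order of 1.36 at the transition state and a C2-O6 bond order of 1.24. Among the bonds to hydrogen, the bond order of O1-H1 at the transition state, 0.37, is smaller than that of H8-C8, 0.47.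

Does charge move as well? Yes: partner A has given up 0.20 e of charge at the transition state, and partner B has taken up 0.20 e of charge at the transition state. Look at O6, which carries -0.41 e on O6 at the reactant end of the path and -0.49 e on O6 at the transition state.

How far along is each pair of bonds? For the bonds to H8, at the transition state, H8-C8 and H8-C2 are about equally far along. For the bonds to H1, at the transition state, H1-O6 and O1-H1 are about equally far along. Over all four, the four forming and breaking bonds have made 53% of their change in bond order on average at the transition state, and the calculation adds a synchronicity of 0.95 at the transition state. Along the path the bonds change in one stage.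

So what does the transition state look like? The blind forecast that the transition state would be late does not hold: this is a central transition state.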